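The question is how high the barrier of the step `c1ccc([N+:1](=[CH2:9])[O-:4])cc1.FC(F)(F)[CH:6]=[CH2:5]>>FC(F)(F)[C@@H:6]1[O:4][N:1](c2ccccc2)[CH2:9][CH2:5]1` lies, what lengths the two forming bonds have at the transition state, and how far along that transition state stands.

The forecaster reasoned that the chain C9, N1, O4 would add as a three-atom unit across the carbon-carbon double bond and close the five-membered ring of the product. As drawn, from left to right, this step is a 1,3-dipolar cycloaddition of a nitrone to an alkene. Partner A is `[CH2:9]=[N+:1]([O-:4])c1ccccc1`, which bears N1, O4 and C9, and partner B is `[CH2:5]=[CH:6]C(F)(F)F`, which bears C5 and C6.

In the drawing N1 carries the phenyl group and a formal positive charge, O4 carries a formal negative charge, and C9 is a methylene end joined to N1 by a double bond. C6 bears the trifluoromethyl group, and C5 is the terminal carbon of the alkene. The product joins C9 to C5 and O4 to C6, so C9-C5 and O4-C6 form. C9-N1 drops to a single bond, and so does C5-C6.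

The forecaster reasoned that the trifluoromethyl group would draw electron density out of partner B and lower its empty orbital. It expected the filled orbital of partner A to lead the interaction. The forecaster judged that the phenyl group on N1 would temper the reactivity of partner A, and it expected the match of the two molecules to work against that. The forecaster mistook C9 for the nucleophilic end of partner A, which in a nitrone is the oxygen, and so reasoned that C9-C5 should be the more advanced forming bond. It expected O4-C6 to lag at the carbon next to the trifluoromethyl group and to stay noticeably longer. The forecaster reasoned that two sigma bonds gained for two pi bonds would make the step strongly exothermic, and it concluded that the transition state should be early with both forming bonds still long.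

What does the climb cost? Unless the sentence names something else, read every energy as electronic energy at ωB97M-V/def2-TZVP on geometries from B3LYP-D3(BJ)/def2-SVP in the gas phase and every barrier as measured from the separated molecules. In the frontier orbitals of the two molecules, the gap from the HOMO of partner A to the LUMO of partner B at B3LYP-D3(BJ)/def2-SVP, 5.3 eV, is smaller than the gap from the HOMO of partner B to the LUMO of partner A at B3LYP-D3(BJ)/def2-SVP, 6.8 eV. Deformation of the two molecules has its price, and the electronic distortion energy of partner A at B3LYP-D3(BJ)/def2-SVP in the gas phase, 10.1 kcal/mol, is larger than that of partner B, 8.1 kcal/mol. Once deformed, the two molecules meet with an electronic interaction energy of -17.4 kcal/mol between the two distorted partners at the transition state at B3LYP-D3(BJ)/def2-SVP in the gas phase. For the step as a whole the calculation yields a reaction energy of -39.3 kcal/mol between the separate, relaxed molecules of the two sides, in electronic energy at ωB97M-V/def2-TZVP//B3LYP-D3(BJ)/def2-SVP in the gas phase. The climb itself comes out as a 7.9 kcal/mol barrier above the separated molecules, in electronic energy at ωB97M-V/def2-TZVP//B3LYP-D3(BJ)/def2-SVP in the gas phase. The blind forecast of 14.0 kcal/mol for the barrier in electronic energy above the separated molecules at ωB97M-V/def2-TZVP//B3LYP-D3(BJ)/def2-SVP in the gas phase was 6.1 kcal/mol too high.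

The saddle point is endo, its reacting atoms forming a ring of five, and it has a single imaginary frequency of 347i cm-1. Along the path the bonds change in one stage. At the new carbon-carbon contact the optimised structure has C9-C5 measuring 2.15 Å at the transition state. The forecast of 2.18 Å for C9-C5 was 0.03 Å too long, which counts as a hit. The carbon-oxygen contact appears as O4-C6 measuring 2.21 Å. The forecast of 2.40 Å for O4-C6 was 0.19 Å too long.

How far along is the structure? Bond orders are Wiberg bond orders in the IAO basis and charges are IAO charges, at B3LYP-D3(BJ)/def2-SVP. The two forming bonds appear as C9-C5 with a bond order of 0.40 at the transition state and O4-C6 with a bond order of 0.28. Among the bonds already present in the reactants the structure has C9-N1 with a bond order of 1.34, C5-C6 with a bond order of 1.54 and N1-O4 with a bond order of 1.25. C9-C5 stands at 39% of its change in bond order, and O4-C6 stands at 28% of its change in bond order. On average the two forming bonds stand at 33% of their change in bond order. The blind forecast that the transition state would be early holds: the transition state is early.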